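In `Brc1ccc([C:7]#[N+:4][N-:8][C:6](c2ccccc2)=[O:1])cc1>>Brc1ccc(-[c:7]2[o:1][c:6](-c3ccccc3)[n:8][n:4]2)cc1`, the groups on the reacting atoms can be read off directly: C7 carries a phenyl ring with a bromine para to the point of attachment, and C6 carries an unsubstituted phenyl ring. The reactant is a neutral nitrile imine drawn with separated formal charges: C7 is triple-bonded to N4, which bears the positive charge, and N4 is bonded to N8, which bears the negative charge. N8 is bonded to C6, the carbonyl carbon of a benzoyl group, and O1 is the oxygen of that carbonyl group. The atoms C7, N4, N8, C6 and O1 make up an open chain, with C7 and O1 at its two ends. The reaction joins those ends: C7-O1 forms and closes a five-membered ring of one oxygen, two nitrogen and two carbon atoms. In the same step, C7-N4 drops from a triple to a double bond, C6-O1 drops to a single bond, and N8-C6 rises to a double bond. In the product, C7 and C6 each bear the ring oxygen O1 and a ring nitrogen, and N4 and N8 carry no formal charge.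

A card (a summary in numbers, counted over reactions of one class) of this reaction's class rests on 36 reactions that we have computed ourselves; each is, as drawn, a ring closure of an N-acyl nitrile imine to a 1,3,4-oxadiazole; they all start from a nitrile imine with a carbon-bound group on the nitrile carbon and an acyl, methoxycarbonyl, dimethylcarbamoyl or (methylthio)carbonyl group on the end nitrogen. All energies here are electronic, at ωB97M-V/def2-TZVP//B3LYP-D3(BJ)/def2-SVP in the gas phase, and a barrier is measured from the minimum at the reactant end of the path. Eight of ten barriers of the card lie between 4.8 kcal/mol and 5.7 kcal/mol; the median is 5.1 kcal/mol. On its own members, one left out at a time, the card's estimate errs by 0.4 kcal/mol on the mean and stays within two kcal/mol for 100% of them. The card's estimate for this reaction, made without it, comes to 5.1 kcal/mol. Computed for this reaction itself, the barrier is 4.9 kcal/mol. That lies at the lower edge of the span of the card's middle eight tenths, within 0.1 kcal/mol of that end. At 0.2 kcal/mol too high, the estimate's miss is smaller than the card's mean error of 0.4 kcal/mol. At the saddle point, C7-O1 spans 2.28 Å to 2.31 Å over the card's middle eight tenths, is estimated at 2.30 Å and calculated at 2.31 Å.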